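`[CH:5]#[N+:2][O-:3].c1coc([CH:6]=[O:4])n1>>c1coc([C@H:6]2[O:3][N:2]=[CH:5][O:4]2)n1`

`Br[C:5]#[N+:2][O-:3].c1coc([CH:6]=[O:4])n1>>Br[C:5]1=[N:2][O:3][C@H:6](c2ncco2)[O:4]1`

Read from left to right, both reactions drawn here are of one class: each is a 1,3-dipolar cycloaddition of a nitrile oxide to a carbonyl group.

The single change between the two structures stands on C5: the hydrogen member carries a hydrogen atom there, the bromo member a bromine atom. C5 is itself a reacting atom, so the group sits directly on an atom that gains a bond. In both members the dipole is a nitrile oxide, a chain of C5, N2 and O3, drawn with a triple bond C5-N2, a positive formal charge on N2 and a negative formal charge on O3. Its partner in both members is an oxazole bearing an aldehyde group: C6 is double-bonded to O4 and attached to the ring carbon that lies between the nitrogen and the oxygen of the five-membered ring. Two bonds form in the same step: C5-O4 joins the carbon of the dipole to the carbonyl oxygen, and O3-C6 joins the oxygen of the dipole to the carbonyl carbon. No bond breaks as drawn: C5-N2 is drawn triple in the reactant and double in the product, and O4-C6 drops to a single bond. Each product is a five-membered ring of C5, N2, O3, C6 and O4. C5 keeps its hydrogen or bromine, and C6 bears a hydrogen atom and the oxazole ring.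

Two barriers that lie 1.0 kcal/mol or less apart count as too close to call; a barrier means, for both members, the height above the separated molecules; the numbers compared are barriers at B3LYP-D3(BJ)/def2-SVP in the gas phase; both kinds of energy rest on the geometries computed at B3LYP-D3(BJ)/def2-SVP, and the harmonic frequencies are computed there too; the free energies are for 298.15 K, each molecule taken as an ideal gas at 1 atm; two freely moving molecules have become one body at the saddle point, which trades translation and rotation for vibration, and the free energy counts this trade where the electronic energy does not. The hydrogen member comes to a barrier of 12.4 kcal/mol in electronic energy, the bromo member to one of 8.7 kcal/mol; between the two lies a gap of 3.7 kcal/mol, the bromo member being the lower. The barriers in free energy are 24.7 kcal/mol for the hydrogen member and 21.4 kcal/mol for the bromo member; between the two lies a gap of 3.3 kcal/mol, the bromo member being the lower. From electronic energy to free energy the hydrogen member's barrier moves by +12.3 kcal/mol and the bromo member's by +12.7 kcal/mol; the gap, the bromo member's barrier less the hydrogen member's, goes from -3.7 kcal/mol to -3.3 kcal/mol: a move of 0.4 kcal/mol. Among 38 counted pairs that 39 reactions of the class form, a barrier's move has a median size of 13.4 kcal/mol, a gap's move one of 0.6 kcal/mol, and eight of ten gaps move by no more than 1.4 kcal/mol; the order that is called in electronic energy, in 33 pairs, stands in free energy in 28, is turned round in none and is too close to call in 5; the class's count takes in this pair too. Where a further pair of the class comes in, the gap in electronic energy carries over to free energy as it is, within 1.4 kcal/mol in eight cases of ten; a single barrier is another matter: its median move, 13.4 kcal/mol, is at least twice the gap's, 0.6 kcal/mol; these numbers are on the change of the kind of energy alone, not on how true the harmonic treatment is. This pair's own move of the gap, 0.4 kcal/mol, lies within the 1.4 kcal/mol that covers eight cases of ten; the pair's order holds: the bromo member has the lower barrier in electronic energy and in free energy.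

How often such an estimate holds was counted on some computed cases of the class; for further cases it may hold less often.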